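Question: for the shift of the formyl group in `C/C(=N\N)NC=O` to give `[H]/N=C(\C)N(N)C=O`, what did a forecast made from the structures alone say, and what does the calculation give?

The forecaster could see the two drawn structures and the list of bonds that change. It could see no energy, no length and no bond order from the calculation. With labels the reaction is written `C/[C:6](=[N:1]\N)[NH:2][CH:8]=O>>[H]/[N:2]=[C:6](\C)[N:1](N)[CH:8]=O`. In the reactant the formyl carbon C8 sits on N2, which also carries a hydrogen. N2 is joined to C6, and C6 bears a methyl group and a double bond to N1, the nitrogen that carries the amino group. In the product C8 sits on N1. C8-N1 forms and N2-C8 breaks. As drawn, N2-C6 rises to a double bond and C6-N1 drops to a single bond. Nothing leaves the molecule and nothing joins it. The reacting atoms N1, C6, N2 and C8 form a ring of four atoms at the transition state.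

The forecaster reasoned that both nitrogens hang on C6, so that C8 would have to be held partly by both of them at once in a small cyclic arrangement. It expected such an arrangement to be costly. The forecaster argued that the stabilization of the amide in the reactant would be lost as the bond to N2 stretches. It expected no help from a proton relay or a second molecule, and so the barrier should be well above that of an ordinary addition. The forecaster thought that the small size of the formyl group and the electrophilic carbonyl carbon would keep the barrier from being greater still. The forecaster judged the product to be an isomer of much the same stability as the reactant, with an amide nitrogen and an imine on both sides. The transition state should then be roughly symmetric and central. The two partial bonds to C8 were expected to be stretched to nearly equal lengths, with the forming one expected to be slightly the longer.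

Now the calculation, beginning with geometry. At its ends the path has N2-C8 at 1.38 Å at the reactant end of the path and C8-N1 at 1.39 Å at the product end of the path. At the saddle point the calculation gives 1.76 Å for C8-N1 and 1.66 Å for N2-C8 at the transition state. For what comes next, bond orders are Wiberg bond orders in the IAO basis and charges are IAO charges, at B3LYP-D3(BJ)/def2-SVP. The migrating carbon is held by a bond order of 0.54 for C8-N1 at the transition state and a bond order of 0.66 for N2-C8. The hinge shows a bond order of 1.40 for N2-C6 and a bond order of 1.45 for C6-N1. On the course of the shift, the path has a single stage, and along the path C8-N1 and N2-C8 change together. By the calculation, the two forming and breaking bonds have made 46% of their change in bond order on average at the transition state.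

For the energies, the level is ωB97M-V/def2-TZVP//B3LYP-D3(BJ)/def2-SVP in the gas phase and the energies are given in electronic energy, unless something else is named; a barrier is counted from the minimum at the reactant end of the path. The calculation gives a 32.5 kcal/mol barrier in electronic energy above the minimum at the reactant end of the path at ωB97M-V/def2-TZVP//B3LYP-D3(BJ)/def2-SVP in the gas phase. The two isomers are separated by a reaction energy of -4.3 kcal/mol in electronic energy between the minima at the two ends of the path at ωB97M-V/def2-TZVP//B3LYP-D3(BJ)/def2-SVP in the gas phase. At this level and between these minima, the shift is more downhill than the forecaster's guess of much the same stability implied.

The verdicts come item by item. On the energy, the blind forecast of 38.0 kcal/mol for the barrier in electronic energy above the minimum at the reactant end of the path at ωB97M-V/def2-TZVP//B3LYP-D3(BJ)/def2-SVP in the gas phase came out 5.5 kcal/mol too high. On the forming bond, the blind forecast of 1.95 Å for C8-N1 at the transition state came out 0.19 Å too long. On the breaking bond, the forecast of 1.90 Å for N2-C8 came out 0.24 Å too long. On the place of the saddle point along the path, the blind forecast that the transition state would be central holds: the transition state is central.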